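Each reactant carries its substituents on or beside the reacting atoms. One of the routes, as drawn, is `O=C1CC[N+:6](=[CH2:4])[N-:8]1.C/[CH:7]=[CH:2]/[N+](=O)[O-]>>C[C@H:7]1[CH2:4][N:6]2CCC(=O)[N:8]2[C@@H:2]1[N+](=O)[O-]`. The dipole, `O=C1CC[N+:6](=[CH2:4])[N-:8]1`, ends on one side in an unsubstituted methylene, C4, joined by a double bond to the formally cationic ring nitrogen N6. Its other end, N8, bears the formal negative charge and is bonded to the ring carbonyl carbon. The ring of the dipole is five-membered as drawn. The alkene, `C/[CH:7]=[CH:2]/[N+](=O)[O-]`, is drawn trans, with a nitro group on C2 and a methyl group on C7.

Two bonds form on each path, and the fork lies in which alkene carbon meets which end of the dipole. One pairing makes C4-C7 and N8-C2, placing the nitro-bearing carbon on nitrogen. The other makes C4-C2 and N8-C7, placing it on the methylene carbon. In the drawn products C4-N6 and C7-C2 are single bonds. Each pairing comes in an endo and an exo form, with the nitro group as the reference group, and that gives four paths: the exo nitro-bearing carbon at nitrogen path to `C[C@H]1CN2CCC(=O)N2[C@@H]1[N+](=O)[O-]`, the endo nitro-bearing carbon at carbon path to `C[C@@H]1[C@@H]([N+](=O)[O-])CN2CCC(=O)N12`, the endo nitro-bearing carbon at nitrogen path to `C[C@@H]1CN2CCC(=O)N2[C@H]1[N+](=O)[O-]`, and the exo nitro-bearing carbon at carbon path to `C[C@H]1[C@H]([N+](=O)[O-])CN2CCC(=O)N12`. Within each pairing the drawn products are mirror images, and each path gives both enantiomers.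

The forecaster mistook C4 for the more nucleophilic end of the dipole, which in an azomethine imine such as this is the terminal nitrogen, N8. It reasoned that the lone pair on N8 would be delocalized into the carbonyl. The forecaster expected that C7 would be the electrophilic alkene carbon and that the nitro group would absorb negative charge at C2. The forecaster argued that the pairing of C4 with C7 and N8 with C2 should therefore give the two lowest barriers. It judged that both paths of the opposite pairing should lie above those two. The endo arrangement was expected to bring the nitro group into repulsive contact with the carbonyl oxygen and the ring methylenes, so the forecaster expected that each exo path would lie below its endo counterpart.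

What follows is electronic energy at ωB97M-V/def2-TZVP on geometries from B3LYP-D3(BJ)/def2-SVP in the gas phase, with each barrier counted from the separated molecules, wherever nothing else is named. The blind forecast that the barriers would rise in the order the exo nitro-bearing carbon at nitrogen path, the endo nitro-bearing carbon at nitrogen path, the exo nitro-bearing carbon at carbon path and the endo nitro-bearing carbon at carbon path does not hold: in rising order of the barrier in electronic energy above the separated molecules at ωB97M-V/def2-TZVP//B3LYP-D3(BJ)/def2-SVP in the gas phase: the endo nitro-bearing carbon at carbon path, 1.2 kcal/mol; the exo nitro-bearing carbon at carbon path, 6.2 kcal/mol, and the endo nitro-bearing carbon at nitrogen path, 6.6 kcal/mol, about the same; the exo nitro-bearing carbon at nitrogen path, 9.2 kcal/mol. The four barriers span a range of 8.0 kcal/mol between the lowest and the highest value of the barrier in electronic energy above the separated molecules at ωB97M-V/def2-TZVP//B3LYP-D3(BJ)/def2-SVP in the gas phase in the series.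

Within the pairing that joins the nitro-bearing carbon to C4, the endo nitro-bearing carbon at carbon path is favoured over the exo nitro-bearing carbon at carbon path, of the paths computed. The gap between these two forms is plain: the barrier in electronic energy above the separated molecules at ωB97M-V/def2-TZVP//B3LYP-D3(BJ)/def2-SVP in the gas phase of the exo nitro-bearing carbon at carbon path lies 5.0 kcal/mol above that of the endo nitro-bearing carbon at carbon path. Holding the shape at endo and changing the pairing, the barrier in electronic energy above the separated molecules at ωB97M-V/def2-TZVP//B3LYP-D3(BJ)/def2-SVP in the gas phase of the endo nitro-bearing carbon at carbon path lies 5.4 kcal/mol below that of the endo nitro-bearing carbon at nitrogen path. The calculation also gives a 3.4 kcal/mol barrier in electronic energy above the separated molecules at B3LYP-D3(BJ)/def2-SVP in the gas phase on the exo nitro-bearing carbon at nitrogen path and a -3.9 kcal/mol barrier in electronic energy above the separated molecules at B3LYP-D3(BJ)/def2-SVP in the gas phase on the endo nitro-bearing carbon at carbon path. Beside these stand a -0.6 kcal/mol barrier in electronic energy above the separated molecules at B3LYP-D3(BJ)/def2-SVP in the gas phase on the endo nitro-bearing carbon at nitrogen path and a 1.0 kcal/mol barrier in electronic energy above the separated molecules at B3LYP-D3(BJ)/def2-SVP in the gas phase on the exo nitro-bearing carbon at carbon path.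

Attention now passes to the transition states. By bond order is meant the Wiberg bond order in the IAO basis, by charge the IAO charge, at B3LYP-D3(BJ)/def2-SVP. The transition state is early in all four paths. On average the two forming bonds stand at 37% of their change in bond order at the transition state of the exo nitro-bearing carbon at nitrogen path, and on average the two forming bonds stand at 37% of their change in bond order at the transition state of the endo nitro-bearing carbon at carbon path. Likewise, on average the two forming bonds stand at 35% of their change in bond order at the transition state of the endo nitro-bearing carbon at nitrogen path, and on average the two forming bonds stand at 37% of their change in bond order at the transition state of the exo nitro-bearing carbon at carbon path. How evenly do the two forming bonds share this progress? In rising order of the synchronicity at the transition state: the endo nitro-bearing carbon at nitrogen path, 0.55; the exo nitro-bearing carbon at nitrogen path, 0.70; the endo nitro-bearing carbon at carbon path, 0.84; the exo nitro-bearing carbon at carbon path, 0.94. In the pairing that makes C4-C7 and N8-C2, at the transition state of the exo nitro-bearing carbon at nitrogen path, N8-C2 is less advanced than C4-C7, and at the transition state of the endo nitro-bearing carbon at nitrogen path, N8-C2 is less advanced than C4-C7. Turning to the exo form of the opposite pairing, N8-C7 and C4-C2 are about equally far along at the transition state of the exo nitro-bearing carbon at carbon path.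

The alkene carbons can be compared path by path. Where N8-C2 forms, the calculation has a charge of -0.09 e on C2 at the transition state of the exo nitro-bearing carbon at nitrogen path and a charge of -0.11 e on C2 at the transition state of the endo nitro-bearing carbon at nitrogen path. Where C4-C2 forms, the same atom carries a charge of -0.18 e on C2 at the transition state of the endo nitro-bearing carbon at carbon path and a charge of -0.17 e on C2 at the transition state of the exo nitro-bearing carbon at carbon path. The methyl-bearing carbon C7 shows a charge of -0.13 e on C7 at the transition state of the exo nitro-bearing carbon at nitrogen path and a charge of -0.11 e on C7 at the transition state of the endo nitro-bearing carbon at nitrogen path in the first pairing. In the second pairing it shows a charge of -0.03 e on C7 at the transition state of the endo nitro-bearing carbon at carbon path and a charge of -0.04 e on C7 at the transition state of the exo nitro-bearing carbon at carbon path.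

Now the products. In rising order of the reaction energy in electronic energy between the separate, relaxed molecules of the two sides at ωB97M-V/def2-TZVP//B3LYP-D3(BJ)/def2-SVP in the gas phase: the endo nitro-bearing carbon at nitrogen path, -46.3 kcal/mol, and the exo nitro-bearing carbon at nitrogen path, -46.3 kcal/mol, about the same; the endo nitro-bearing carbon at carbon path, -44.8 kcal/mol, and the exo nitro-bearing carbon at carbon path, -44.1 kcal/mol, about the same. The gap between the enantiomeric products of the latter pair can only come from the conformers computed. Does the reaction energy go along with the barrier here? Among the four paths, in every pair that differs in both, the lower barrier in electronic energy above the separated molecules at ωB97M-V/def2-TZVP//B3LYP-D3(BJ)/def2-SVP in the gas phase goes with the higher reaction energy between the separate, relaxed molecules of the two sides; in two further pairs the barrier differs though the reaction energy does not.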